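The forecaster could see the two drawn structures, the bonds that change, the method and the medium; it could see no energy, no length and no bond order from the calculation. The reactant is `CN(O)[C:3]12O[CH:6]1[CH:4]=[N:8]2` and the product is `CN(O)[c:3]1o[cH:6][cH:4][n:8]1`. In the reactant C3 and C6 are shared by two small rings. One is a three-membered ring made of C3, C6 and the oxygen. The other is a four-membered ring made of C3, N8, C4 and C6, with a double bond drawn between C4 and N8. C3 also carries a nitrogen substituent that bears a methyl group and a hydroxyl group. The only bond that breaks is C3-C6, and once it is gone the two small rings have become one five-membered ring.

The forecaster reasoned that a reaction releasing so much energy should have its transition state close to the reactant. It reasoned that C3 would turn partly positive as the bond stretches, and that the nitrogen substituent and the ring oxygen would steady this charge. The forecaster thought that the negative character growing on C6 would spread through C4 onto N8. The forecaster argued that this help should bring the barrier under what ring openings of this sort would otherwise ask for. It also expected C3-C6 to be stretched only moderately at the transition state, since it thought that a small amount of bond breaking would be enough.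

Start with the geometry of the breaking bond. The optimised structures have C3-C6 at 1.47 Å at the reactant end of the path and C3-C6 at 1.70 Å at the transition state. The forecast of 1.98 Å for C3-C6 is 0.28 Å longer than the calculated value.

The next question is what the climb costs, and a convention is needed for that: barriers are counted from the minimum at the reactant end of the path; unless something else is named they are given in electronic energy, in the gas phase, at ωB97M-V/def2-TZVP//B3LYP-D3(BJ)/def2-SVP. The calculation finds a 14.3 kcal/mol barrier in electronic energy above the minimum at the reactant end of the path at ωB97M-V/def2-TZVP//B3LYP-D3(BJ)/def2-SVP in the gas phase. On this energy, the blind forecast of 15.0 kcal/mol for the barrier in electronic energy above the minimum at the reactant end of the path at ωB97M-V/def2-TZVP//B3LYP-D3(BJ)/def2-SVP in the gas phase lies 0.7 kcal/mol over the calculated value and counts as a hit. The product end of the path comes with a reaction energy of -69.1 kcal/mol in electronic energy between the minima at the two ends of the path at ωB97M-V/def2-TZVP//B3LYP-D3(BJ)/def2-SVP in the gas phase.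

What remains is how far the bonding has moved at the top of the climb. A word on the quantities used: bond orders are Wiberg bond orders in the IAO basis and charges are IAO charges, at B3LYP-D3(BJ)/def2-SVP. The saddle point shows a bond order of 0.51 for C3-C6 at the transition state, and C3-C6 has made 48% of its change in bond order. Around the ring it has a bond order of 1.15 for C6-C4, a bond order of 1.65 for C4-N8 and a bond order of 0.94 for C3-N8. As for the course of the path, along the path the bonds change in one stage. Regarding where the saddle point sits along that path, the blind forecast that the transition state would be early does not hold: this is a central transition state.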